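Start with what the drawing shows. The reactant is `N/C(=C/O)C(=O)O`, or with labels `N/[C:1]([C:6](=[O:9])[OH:3])=[CH:2]/O`. C1 carries an amino group and the carboxylic acid carbon C6, and it is double-bonded to C2. C2 carries a hydrogen and a hydroxyl group. On C6 sit the carbonyl oxygen O9 and the acid hydroxyl oxygen O3. The product is `N[C:1](=[C:6]=[O:9])[CH:2](O)[OH:3]`: C2 now holds two hydroxyl groups, and C6 is left as the middle carbon of a ketene unit, with a double bond to C1 on one side and to O9 on the other.

Reading the two drawings against each other, the acid hydroxyl group moves as a whole from C6 to C2. C2-O3 forms and C6-O3 breaks. C1-C2 drops to a single bond, and C6-C1 rises to a double bond. The atoms that take part, C1, C2, O3 and C6, make a ring of four at the transition state.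

That leaves the questions a synthetic chemist wants settled. Where do the atoms stand at the start of the stretch in which the bonds change, and where at its end? Where along that stretch does the transition state lie? How high is the barrier for passing a hydroxyl group across a ring of four atoms? Does the path have any stop on the way?

Two conventions are needed: bond orders are Wiberg bond orders in the IAO basis and charges are IAO charges, and energies are given in electronic energy at B3LYP-D3(BJ)/def2-SVP in the gas phase, unless something else is named, and a barrier is counted from the minimum at the reactant end of the path.

Now walk the path from the reactant end, watching the distance from O3 to its old partner C6 and to its new partner C2. The calculation gives this opening position: 1% into the stretch of the path in which the bonds change, the electronic energy at B3LYP-D3(BJ)/def2-SVP in the gas phase stands at 44.3 kcal/mol above the minimum at the reactant end of the path; C2-O3 is 2.29 Å long (bond order 0.06), C6-O3 is 1.41 Å long (0.95).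

The next thing to look for is the top of the hill. According to the calculation, the transition state comes at 33% of the stretch of the path in which the bonds change, and judged by how far the bond changes have come, the transition state is early. At that place the hydroxyl oxygen is held between both carbons: 33% into the stretch of the path in which the bonds change, the electronic energy at B3LYP-D3(BJ)/def2-SVP in the gas phase stands at 64.6 kcal/mol above the minimum at the reactant end of the path; C2-O3 is 1.93 Å long (bond order 0.39), C6-O3 is 1.55 Å long (0.69).

For each of the two bonds to O3, the calculation also marks a midpoint. C2-O3 is half changed at 40% of the stretch of the path in which the bonds change. C6-O3 is half changed at 50% of that stretch.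

As for stops on the way, the calculation finds that the path has a single stage.

Then comes the height of the hill itself. For this hydroxyl shift the calculation gives a 64.6 kcal/mol barrier in electronic energy above the minimum at the reactant end of the path at B3LYP-D3(BJ)/def2-SVP in the gas phase. Energies on the same geometries with the second method give a 62.5 kcal/mol barrier in electronic energy above the minimum at the reactant end of the path at ωB97M-V/def2-TZVP//B3LYP-D3(BJ)/def2-SVP in the gas phase.

What remains is the product end, where O3 belongs to C2 and the ketene unit stands at C6. The calculation places the atoms there as follows: 100% into the stretch of the path in which the bonds change, the electronic energy at B3LYP-D3(BJ)/def2-SVP in the gas phase stands at 39.1 kcal/mol above the minimum at the reactant end of the path; C2-O3 is 1.43 Å long (bond order 0.92), C6-O3 is 2.29 Å long (0.06).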